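Start at the reactant end of the path, with the whole step as drawn: `C[N+:1]([CH-:6][C:3](C1CCC1)=[CH2:2])=[CH2:7]>>C[N:1]1[CH:6]=[C:3](C2CCC2)[CH2:2][CH2:7]1`. Left side, atom by atom. N1 carries a methyl group and the formal positive charge. It has a double bond to C7, a methylene end, and a single bond to C6. C6 carries one hydrogen and the formal negative charge. C6 is also bonded to C3, and C3 holds the cyclobutyl group and a double bond to C2, the other methylene end. C3 has no hydrogen on either side of the arrow. So the chain runs C7, N1, C6, C3, C2, with a methylene carbon at each end, and C7 and C2 have no bond between them on this side.

One convention for these notes: the bond orders are of Wiberg's kind, in the IAO basis.

Right side. C7-C2 forms, and the ring now runs N1, C6, C3, C2, C7 and back to N1. C6-C3 rises to a double bond. C3-C2 drops to a single bond. N1-C7 drops to a single bond. N1 now has three single bonds: to the methyl group, to C6 and to C7. C6 keeps its hydrogen, C2 and C7 keep two hydrogens each, and the cyclobutyl group stays on C3. Both formal charges are gone.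

The step drawn here, read from left to right, is a 1,5-electrocyclisation of a C-vinyl azomethine ylide.

The other convention: energies are given in electronic energy at B3LYP-D3(BJ)/def2-SVP in the gas phase, unless something else is named, and a barrier is counted from the minimum at the reactant end of the path.

How high is the barrier to joining C7 and C2? The calculation gives a barrier in electronic energy above the minimum at the reactant end of the path at B3LYP-D3(BJ)/def2-SVP in the gas phase that comes to 10.3 kcal/mol. Beside it stands a barrier in electronic energy above the minimum at the reactant end of the path at ωB97M-V/def2-TZVP//B3LYP-D3(BJ)/def2-SVP in the gas phase that comes to 10.2 kcal/mol. The path has a single stage.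

Where does the transition state lie? The transition state comes at 38% of the stretch of the path in which the bonds change. And how far has the bond change come at that saddle point? Judged by how far the bond change has come at the transition state, 32% (under 40% early, over 60% late), the transition state is early; the per cent of the stretch says where it lies on the way, which is another measure.

C7 and C2 are the atoms to watch from here. What are the length and the bond order of C7-C2 past the transition state? 50% into the stretch of the path in which the bonds change, the electronic energy at B3LYP-D3(BJ)/def2-SVP in the gas phase stands at 8.7 kcal/mol above the minimum at the reactant end of the path; C7-C2 is 2.33 Å long (bond order 0.58). At what point of the stretch is C7-C2 half changed? C7-C2 is half changed at 51% of the stretch of the path in which the bonds change. And what do C7 and C2 show close to the end of the stretch? 96% into the stretch of the path in which the bonds change, the electronic energy at B3LYP-D3(BJ)/def2-SVP in the gas phase stands at 23.6 kcal/mol below the minimum at the reactant end of the path; C7-C2 is 1.75 Å long (bond order 0.95). At 96% of that stretch the path is not yet at its end: the energy there lies 16.0 kcal/mol above the minimum at the product end of the path. The step comes with a reaction energy in electronic energy between the minima at the two ends of the path at B3LYP-D3(BJ)/def2-SVP in the gas phase that comes to -39.6 kcal/mol.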